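We start at the board, where the step is drawn as `[CH:8]#[N+:6][NH-:3].COC[C:4](C(=O)OC)=[O:5]>>COC[C@:4]1(C(=O)OC)[NH:3][N:6]=[CH:8][O:5]1`. Let us look at the carbonyl carbon C4 and see what it carries: a methoxymethyl group and a methyl ester group, with O5 doubly bonded to it. On the other molecule, C8 is a terminal carbon with one hydrogen, triply bonded to N6, and N6 carries the formal positive charge. N3 has one hydrogen and the formal negative charge. Partner A is `[CH:8]#[N+:6][NH-:3]`, which bears N3, N6 and C8, and partner B is `COC[C:4](=[O:5])C(=O)OC`, which bears C4 and O5. The step drawn here, read from left to right, is a 1,3-dipolar cycloaddition of a nitrile imine to a carbonyl group.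

Now we count the changes on the drawing. Two bonds form, C8-O5 and N3-C4. O5-C4 drops to a single bond, and C8-N6, triple as drawn, is double in the product. The product, `COC[C@]1(C(=O)OC)NN=CO1`, carries a five-membered ring.

That leaves us with several open questions. How long are the new bonds at the transition state? Which of them has come further? Where on the path does that point lie? Which partner gives electrons, and what does it cost to bend each partner into shape?

We take the geometry next. The optimised saddle point has C8-O5 at 2.19 Å and N3-C4 at 2.06 Å at the transition state. At the other end of the path we find C8-O5 measuring 1.36 Å at the product end of the path and N3-C4 measuring 1.47 Å.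

To compare the bonds, we need a common measure, and bond orders are Wiberg bond orders in the IAO basis and charges are IAO charges, at B3LYP-D3(BJ)/def2-SVP. At the transition state, C8-O5 is less advanced than N3-C4. In numbers, the bond order of N3-C4 at the transition state, 0.37, is larger than that of C8-O5, 0.22. As shares of the whole change, C8-O5 stands at 21% of its change in bond order at the transition state, and N3-C4 stands at 37% of its change in bond order. The two multiple bonds of the drawing stand at a bond order of 2.27 for C8-N6 and a bond order of 1.57 for O5-C4.

So where are we on the path? The two forming bonds have made 29% of their change in bond order on average, and this is an early transition state. The calculation assigns the step a synchronicity of 0.73 at the transition state. The path runs in one stage.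

Which way does the charge go? Partner A has given up 0.21 e of charge at the transition state, and partner B has taken up 0.21 e of charge at the transition state. Among the frontier orbitals, the gap from the HOMO of partner B to the LUMO of partner A at B3LYP-D3(BJ)/def2-SVP, 6.2 eV, is larger than the gap from the HOMO of partner A to the LUMO of partner B at B3LYP-D3(BJ)/def2-SVP, 5.2 eV.

We can now turn to energies. What follows is electronic energy at PBE0-D3(BJ)/def2-TZVP on geometries from B3LYP-D3(BJ)/def2-SVP in the gas phase wherever nothing else is named, with each barrier counted from the complex of the two partners. What does the bending cost? The electronic distortion energy of partner A at B3LYP-D3(BJ)/def2-SVP in the gas phase, 16.2 kcal/mol, is larger than that of partner B, 11.6 kcal/mol. Set against this cost we have an electronic interaction energy of -25.7 kcal/mol between the two distorted partners at the transition state at B3LYP-D3(BJ)/def2-SVP in the gas phase.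

How high is the climb? The calculation gives a 9.6 kcal/mol barrier in electronic energy above the complex of the two partners at PBE0-D3(BJ)/def2-TZVP//B3LYP-D3(BJ)/def2-SVP in the gas phase. And where does the step end? Beyond the saddle point we reach the ring, with a reaction energy of -53.4 kcal/mol in electronic energy between the minima at the two ends of the path at PBE0-D3(BJ)/def2-TZVP//B3LYP-D3(BJ)/def2-SVP in the gas phase.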